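The question is what happens in `[CH2:3]=[O+:5][O-:8].COC(=O)[C:9](OC(C)=O)=[CH2:2]>>COC(=O)[C@@:9]1(OC(C)=O)[O:8][O:5][CH2:3][CH2:2]1`: which bonds change, how high the barrier stands, and where the transition state lies on the path.

At first sight of the structures, the forecaster thought that the dipole would add across the alkene with both new bonds forming in one event. As drawn, from left to right, this step is a 1,3-dipolar cycloaddition of a carbonyl oxide to an alkene. Partner A is `[CH2:3]=[O+:5][O-:8]`, which bears C3, O5 and O8, and partner B is `[CH2:2]=[C:9](OC(C)=O)C(=O)OC`, which bears C2 and C9.

The drawn structures give the frame of the answer. In partner A, C3 is double-bonded to O5 and O5 is single-bonded to O8; O5 bears the positive formal charge and O8 the negative one. In partner B, C2 is a methylene end, double-bonded to C9, and C9 bears the acetoxy group and the methoxycarbonyl group. Two bonds form, C3-C2 and O8-C9. C3-O5 drops to a single bond, and C2-C9 drops to a single bond. The middle atom O5 takes part in neither new bond and stays bonded to O8. The product holds a five-membered ring of three carbon and two oxygen atoms.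

The forecaster pictured the two ends of the step as very different. It expected the dipole to be strongly polarized, with an electron-rich terminal oxygen and an electron-poor carbon. It expected the alkene to be polarized too, with the ester group withdrawing from the double bond and the acetoxy group on C9 donating into it. C2 should then carry negative character that would suit the electrophilic C3. The forecaster concluded that the C3-C2 contact should lead and be well developed at the transition state. The forecaster reasoned that O8-C9 should lag because C9 carries both the ester and the acetoxy group, and that these would hinder the approach of O8. It also thought that C9 would have little need to take up a nucleophile early. The transition state was expected to be uneven, with C3-C2 the shorter of the two contacts.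

For the energy, the forecaster reasoned that a carbonyl oxide would be a very reactive dipole and that attraction between the two molecules would ease the climb further. The forecaster concluded that an easy climb and new bonds still long at the saddle point would place the transition state early, closer to the reactants than to the product.

Now the answer from the calculation, beginning with the geometry. The saddle point of this step has a single imaginary frequency of 235i cm-1. The optimised structure has C3-C2 at 2.34 Å at the transition state. The forecast of 2.15 Å for C3-C2 came out 0.19 Å too short. At the oxygen end the same structure has O8-C9 at 2.44 Å. The forecast of 2.35 Å for O8-C9 came out 0.09 Å too short, which counts as a hit. The closed ring has C3-C2 at 1.54 Å at the product end of the path and O8-C9 at 1.40 Å.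

The energy of the step comes next. What follows is electronic energy at ωB97M-V/def2-TZVP on geometries from B3LYP-D3(BJ)/def2-SVP in the gas phase wherever nothing else is named, with each barrier counted from the separated molecules. Across the whole step the calculation has a reaction energy of -74.3 kcal/mol in electronic energy between the separate, relaxed molecules of the two sides at ωB97M-V/def2-TZVP//B3LYP-D3(BJ)/def2-SVP in the gas phase. The climb to the saddle point from the bound pair comes out as a 5.3 kcal/mol barrier in electronic energy above the complex of the two partners at ωB97M-V/def2-TZVP//B3LYP-D3(BJ)/def2-SVP in the gas phase. The second count of the same saddle point is a -5.3 kcal/mol barrier in electronic energy above the separated molecules at ωB97M-V/def2-TZVP//B3LYP-D3(BJ)/def2-SVP in the gas phase. The blind forecast of 5.0 kcal/mol for the barrier in electronic energy above the separated molecules at ωB97M-V/def2-TZVP//B3LYP-D3(BJ)/def2-SVP in the gas phase came out 10.3 kcal/mol too high. Counted from the separated molecules this barrier is negative: the two first bind to a complex 10.6 kcal/mol below them, and the saddle point still lies below where they started.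

What remains is the electronic state of the saddle point and the place of that point on the path. By bond order is meant the Wiberg bond order in the IAO basis, by charge the IAO charge, at B3LYP-D3(BJ)/def2-SVP. The frontier orbitals come first, taken on the separate molecules. Partner A has the HOMO of partner A at -6.7 eV at B3LYP-D3(BJ)/def2-SVP and the LUMO of partner A at -2.6 eV at B3LYP-D3(BJ)/def2-SVP. Partner B has the HOMO of partner B at -7.5 eV at B3LYP-D3(BJ)/def2-SVP and the LUMO of partner B at -1.4 eV at B3LYP-D3(BJ)/def2-SVP. The gap from the HOMO of partner B to the LUMO of partner A at B3LYP-D3(BJ)/def2-SVP, 4.9 eV, is smaller than the gap from the HOMO of partner A to the LUMO of partner B at B3LYP-D3(BJ)/def2-SVP, 5.3 eV. At the saddle point, partner B has given up 0.05 e of charge at the transition state, and partner A has taken up 0.05 e of charge at the transition state.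

The bonds themselves are the last item. The two new contacts carry a bond order of 0.25 for C3-C2 at the transition state and a bond order of 0.15 for O8-C9. The two drawn double bonds stand at a bond order of 1.44 for C3-O5 and a bond order of 1.60 for C2-C9. In terms of progress, C3-C2 stands at 25% of its change in bond order, and O8-C9 stands at 15% of its change in bond order. On average the two forming bonds stand at 20% of their change in bond order. The motion across the saddle point divides as follows: C3-C2 makes up 80% of the stretching of the two forming bonds in the imaginary mode, and O8-C9 makes up 20% of the stretching of the two forming bonds in the imaginary mode. As for the place on the path, the blind forecast that the transition state would be early holds: the saddle point is early.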